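Which bonds have to be made and which have to be broken, by atom label, in this step: `O=[C:9]1[CH2:5][C@@:2](c2c(F)c(F)c(F)c(F)c2F)(C(F)(F)F)[O:7]1>>O=[C:9]=[O:7].Fc1c(F)c(F)c([C:2](C(F)(F)F)=[CH2:5])c(F)c1F`?

As drawn, from left to right, this step is a loss of carbon dioxide from a beta-lactone ([2+2] cycloreversion to an alkene).

Let us take the bonds in turn. Two bonds break: C5-C9 and C2-O7. Neither product holds a bond between two atoms that are unbonded in the reactant; what is new on the product side is a second bond between partners that are already joined. C5-C2 rises to a double bond, and O7-C9 rises to a double bond.

The one reactant, `O=[C:9]1[CH2:5][C@@:2](c2c(F)c(F)c(F)c(F)c2F)(C(F)(F)F)[O:7]1`, is a beta-lactone with a four-membered ring of C2, C5, C9 and O7. C9 is the carbonyl carbon of that ring, bonded to C5, to O7 and, by a double bond, to an oxygen outside the ring. O7 is the ring oxygen, the link between C9 and C2. C5 is a methylene carbon with two hydrogens. C2 is a stereocentre, and beyond its two ring neighbours it carries a pentafluorophenyl ring and a trifluoromethyl group.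

The product side has two molecules, and the four ring atoms end up in them as two pairs. One product, `O=[C:9]=[O:7]`, is carbon dioxide, in which C9 is double-bonded to O7 and to the oxygen that stood outside the ring. The other, `[CH2:5]=[C:2](c1c(F)c(F)c(F)c(F)c1F)C(F)(F)F`, is an alkene with C5 as its methylene end. At its other end, C2 now has three neighbours and is no stereocentre.

The geometries come from B3LYP-D3(BJ)/def2-SVP and stay the same at both levels; all energies are electronic energies in the gas phase; each reaction energy is taken between the separate, relaxed molecules of the two sides.

This step's reaction energy reads -10.7 kcal/mol at B3LYP-D3(BJ)/def2-SVP and -10.4 kcal/mol at ωB97M-V/def2-TZVP: the reaction energy shifts by +0.3 kcal/mol.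

Within the class, over 172 counted steps, the median shift is +1.2 kcal/mol, with eight of ten between +0.3 kcal/mol and +1.7 kcal/mol; among those counted, this step lies at the lower end of that span.

For a further step in this class, add 1.2 kcal/mol to its reaction energy at B3LYP-D3(BJ)/def2-SVP to estimate the one at ωB97M-V/def2-TZVP, with a margin of 0.9 kcal/mol, that span's farthest reach from its median; it is the shift's spread that the margin measures: how near either level comes to the true value is another matter; in this class the margin exceeds half of the median shift (0.9 kcal/mol against 1.2 kcal/mol): eight of ten counted steps shift the same way, by anything from +0.3 kcal/mol to +1.7 kcal/mol, so the rule gives the direction rather than the size.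

For this step the rule yields -10.7 kcal/mol plus 1.2 kcal/mol, that is -9.5 kcal/mol; the value computed at ωB97M-V/def2-TZVP is -10.4 kcal/mol; the two values lie 0.9 kcal/mol apart, inside the margin; if the 1.2 kcal/mol is left out, the gap comes to 0.3 kcal/mol, which is less: this step fares better without the rule.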